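A ring of five atoms carries every change of bond in this series, and the methyl member draws it in full: `C[C:7]#[N+:5][O-:8].C/[CH:6]=[N:9]/C>>C[C:7]1=[N:5][O:8][C@@H:6](C)[N:9]1C`. The ring is made of C7, N5 and O8 from `C[C:7]#[N+:5][O-:8]` and of C6 and N9 from `C/[CH:6]=[N:9]/C`. Two bonds form, C7-N9 and O8-C6, and nothing breaks. C7-N5 drops from the triple bond as drawn to a double bond, and N9-C6 drops to a single bond. The formal charges drawn on N5 and O8 are absent from the product, which is itself a ring of five atoms.

What differs from member to member? One group, the group on C7. That carbon is itself a reacting atom: it stands in the ring and takes up the new bond to N9. The varied group is bound straight to it and stays on it in the product. Besides the methyl member, the series holds the bromo member `[O-:8][N+:5]#[C:7]Br`, the chloro member `[O-:8][N+:5]#[C:7]Cl`, the hydrogen member `[CH:7]#[N+:5][O-:8]` and the trifluoromethyl member `[O-:8][N+:5]#[C:7]C(F)(F)F`. The second molecule is the same throughout. As drawn, the members fall into three groups by the atom bound to C7: carbon in the methyl and trifluoromethyl members, a halogen in the bromo and chloro members, and hydrogen in the hydrogen member. Three questions stand open: how high each barrier is, how far the new bonds have come at the transition state, and which other quantity goes along with the barrier.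

How high is the climb to the transition state? Before any energy, the convention: unless something else is named, an energy here is an electronic energy at ωB97M-V/def2-TZVP on geometries from B3LYP-D3(BJ)/def2-SVP in the gas phase, and a barrier is counted from the separated molecules. The calculation sets the five members side by side, in rising order of the barrier in electronic energy above the separated molecules at ωB97M-V/def2-TZVP//B3LYP-D3(BJ)/def2-SVP in the gas phase: the trifluoromethyl member, 7.0 kcal/mol, and the chloro member, 7.2 kcal/mol, about the same; the bromo member, 8.8 kcal/mol; the methyl member, 11.4 kcal/mol; the hydrogen member, 13.0 kcal/mol. The barriers span a range of 6.0 kcal/mol between the lowest and the highest value of the barrier in electronic energy above the separated molecules at ωB97M-V/def2-TZVP//B3LYP-D3(BJ)/def2-SVP in the gas phase in the series.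

How far have the new bonds come at that point? Bond orders are Wiberg bond orders in the IAO basis and charges are IAO charges, at B3LYP-D3(BJ)/def2-SVP. The transition state is early in all five members. In numbers, the two forming bonds have made 24% of their change in bond order on average at the transition state of the methyl member, and the two forming bonds have made 23% of their change in bond order on average at the transition state of the hydrogen member. For the two halogen groups, the two forming bonds have made 20% of their change in bond order on average at the transition state of the bromo member, and the two forming bonds have made 19% of their change in bond order on average at the transition state of the chloro member. With the remaining group on C7, the two forming bonds have made 20% of their change in bond order on average at the transition state of the trifluoromethyl member.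

How evenly do the two new bonds share that change? In rising order of the synchronicity at the transition state: the trifluoromethyl member, 0.32; the hydrogen member, 0.63, and the bromo member, 0.65, and the chloro member, 0.65, about the same; the methyl member, 0.74. Which of the two has come further in the trifluoromethyl member? At the transition state of the trifluoromethyl member, C7-N9 is further along than O8-C6.

Next comes the charge on C7, the atom that bears the varied group. In rising order of the charge on C7 at the transition state: the hydrogen member, -0.11 e, and the bromo member, -0.09 e, about the same; the chloro member, -0.03 e, and the trifluoromethyl member, -0.03 e, about the same; the methyl member, 0.08 e. Does that charge go along with the barrier here?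

Among the five members, in five of the eight pairs that differ in both, the lower barrier in electronic energy above the separated molecules at ωB97M-V/def2-TZVP//B3LYP-D3(BJ)/def2-SVP in the gas phase goes with the more positive charge on C7 at the transition state, in the other three with the more negative: the two do not go one way together; in one further pair the barrier differs though that charge does not.

N9 is the atom at the other end of the new bond to C7. The calculation places N9 with a charge of -0.24 e at the transition state of the methyl member, and beside it N9 with a charge of -0.16 e at the transition state of the trifluoromethyl member.

One quantity remains, and it compares the two ends of the reaction: the separate molecules and the closed ring. For the methyl product, `CC1=NO[C@@H](C)N1C`, the calculation finds a reaction energy of -46.1 kcal/mol in electronic energy between the separate, relaxed molecules of the two sides at ωB97M-V/def2-TZVP//B3LYP-D3(BJ)/def2-SVP in the gas phase for the methyl member. The bromo ring `C[C@@H]1ON=C(Br)N1C` comes with a reaction energy of -53.0 kcal/mol in electronic energy between the separate, relaxed molecules of the two sides at ωB97M-V/def2-TZVP//B3LYP-D3(BJ)/def2-SVP in the gas phase for the bromo member. Next stands the chloro ring `C[C@@H]1ON=C(Cl)N1C`, with a reaction energy of -56.3 kcal/mol in electronic energy between the separate, relaxed molecules of the two sides at ωB97M-V/def2-TZVP//B3LYP-D3(BJ)/def2-SVP in the gas phase for the chloro member. The ring of the hydrogen member, `C[C@@H]1ON=CN1C`, has a reaction energy of -45.1 kcal/mol in electronic energy between the separate, relaxed molecules of the two sides at ωB97M-V/def2-TZVP//B3LYP-D3(BJ)/def2-SVP in the gas phase for the hydrogen member. Finally, `C[C@@H]1ON=C(C(F)(F)F)N1C` carries a reaction energy of -50.9 kcal/mol in electronic energy between the separate, relaxed molecules of the two sides at ωB97M-V/def2-TZVP//B3LYP-D3(BJ)/def2-SVP in the gas phase for the trifluoromethyl member. Does the reaction energy go along with the barrier here?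

Among the five members, in seven of the eight pairs that differ in both, the lower barrier in electronic energy above the separated molecules at ωB97M-V/def2-TZVP//B3LYP-D3(BJ)/def2-SVP in the gas phase goes with the lower reaction energy between the separate, relaxed molecules of the two sides, in the other one with the higher; in one further pair the barrier differs though the reaction energy does not.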